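`O=[S:2]1(=O)[CH2:6][CH:8]=[CH:4][C:7](c2ccoc2)=[CH:5][CH2:9]1`

Reacting atoms first. S2 carries two oxo oxygens and has a methylene carbon on each side, C6 and C9. C6 is bonded to C8, and C9 is bonded to C5; C8 and C5 each carry one hydrogen and each stand in a double bond. The furan ring is on C7, and C7 is bonded to C4 and C5.

The step as drawn: `O=[S:2]1(=O)[CH2:6][CH:8]=[CH:4][C:7](c2ccoc2)=[CH:5][CH2:9]1>>O=[S:2]=O.c1cc(/[C:7](=[CH:4]/[CH:8]=[CH2:6])[CH:5]=[CH2:9])co1`. The step drawn here, read from left to right, is a cheletropic loss of sulfur dioxide from a 2,7-dihydrothiepine 1,1-dioxide to a hexa-1,3,5-triene whose middle double bond is cis along the chain.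

Left side: one molecule, a seven-membered ring. Its double bonds are C8-C4 and C7-C5, and C4 carries one hydrogen. Right side: two separate molecules. One is sulfur dioxide, S2 with its two oxygens. The other is an open carbon chain running C6, C8, C4, C7, C5, C9, with the furan ring on C7 and with C6 and C9 as its methylene ends. C6-S2 and C9-S2 break, and no pair of atoms is newly bonded on the right. C6-C8, C4-C7 and C5-C9 each rise to a double bond. C8-C4 and C7-C5 each drop to a single bond.

Each reaction energy is taken between the separate, relaxed molecules of the two sides; the two levels differ in how the energy is computed, not in the structures: the geometries are those of B3LYP-D3(BJ)/def2-SVP; the comparison is of electronic energies in the gas phase. For this step the calculation gives a reaction energy of 5.4 kcal/mol at B3LYP/def2-SVP and of 14.2 kcal/mol at B3LYP-D3(BJ)/def2-SVP; that is a shift of +8.8 kcal/mol. For this class (137 counted steps), the median shift is +8.9 kcal/mol, with eight of ten between +8.4 kcal/mol and +9.9 kcal/mol; this step, one of those counted, lies inside that span. As to a further step of the class, the estimate of the reaction energy at B3LYP-D3(BJ)/def2-SVP is the value at B3LYP/def2-SVP plus 8.9 kcal/mol; 1.0 kcal/mol is the margin, that span's farthest reach from its median; the margin tells how well the one level can stand in for the other in this class, not how accurate either is. Applied to this step, the rule turns 5.4 kcal/mol into 14.3 kcal/mol (plus 8.9 kcal/mol), against 14.2 kcal/mol at B3LYP-D3(BJ)/def2-SVP, a gap of 0.1 kcal/mol, inside the margin. B3LYP-D3(BJ)/def2-SVP puts this step's reaction energy too low: on the same geometries ωB97M-V/def2-TZVP gives +22.0 kcal/mol.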